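Which groups sit at the reacting atoms? In `[CH:1]#[N+:3][O-:2]` the carbon C1 bears one hydrogen and is joined to N3, which carries the oxygen O2. In `CC(=O)/[CH:4]=[CH:8]/[N:5](C)C` the carbon C4 bears an acetyl group and C8 bears the dimethylamino nitrogen N5.

Which bonds must change? C1-C8 forms and O2-C4 forms, so a ring closes, as drawn in `CC(=O)[C@@H]1ON=C[C@H]1N(C)C`.

How high would one expect the climb to be? The forecaster reasoned that the unsubstituted dipole should react readily. It reasoned that the amino group would push electron density toward C4, so that the matched pairing should join C1 to C4 and O2 to C8. The forecaster concluded that the reverse pairing asked about would get no polar help, and it expected a barrier somewhat above that of a plain alkene.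

How much energy should be set free? The forecaster thought that trading two pi bonds for two sigma bonds would release a great deal. It expected the enaminone's lost conjugation and the neighbouring ring substituents to trim that release.

On what footing do the energies stand? Throughout, the level is ωB97M-V/def2-TZVP//B3LYP-D3(BJ)/def2-SVP in the gas phase and the energies are given in electronic energy, unless something else is named; a barrier is counted from the separated molecules.

What does the saddle point cost? The calculation finds a 20.0 kcal/mol barrier in electronic energy above the separated molecules at ωB97M-V/def2-TZVP//B3LYP-D3(BJ)/def2-SVP in the gas phase. The blind forecast of 12.0 kcal/mol for the barrier in electronic energy above the separated molecules at ωB97M-V/def2-TZVP//B3LYP-D3(BJ)/def2-SVP in the gas phase was 8.0 kcal/mol too low.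

Where does the product lie? It comes out with a -35.8 kcal/mol reaction energy in electronic energy between the separate, relaxed molecules of the two sides at ωB97M-V/def2-TZVP//B3LYP-D3(BJ)/def2-SVP in the gas phase. On this second quantity, the blind forecast of -38.0 kcal/mol for the reaction energy in electronic energy between the separate, relaxed molecules of the two sides at ωB97M-V/def2-TZVP//B3LYP-D3(BJ)/def2-SVP in the gas phase was 2.2 kcal/mol too low.

What does the kind of energy do to the barrier? With vibrations included, going from electronic energy to electronic energy with zero-point energy at B3LYP-D3(BJ)/def2-SVP in the gas phase raises the barrier, counted from the separated molecules, by 1.3 kcal/mol. Next, going from electronic energy to enthalpy at B3LYP-D3(BJ)/def2-SVP in the gas phase moves the barrier, counted from the separated molecules, by 0.1 kcal/mol, which counts as about the same. For the free energy, going from electronic energy to free energy (harmonic, 1 atm) at B3LYP-D3(BJ)/def2-SVP in the gas phase raises the barrier, counted from the separated molecules, by 12.9 kcal/mol. With the low modes treated differently, going from electronic energy to free energy (low modes after Grimme, 1 atm) at B3LYP-D3(BJ)/def2-SVP in the gas phase raises the barrier, counted from the separated molecules, by 13.1 kcal/mol.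

The standard state of a free energy for dissolved species is a fixed concentration of each species, taken in place of a fixed gas pressure. In that standard state the same saddle point has a 31.0 kcal/mol barrier in free energy (harmonic, 1 M) above the separated molecules at ωB97M-V/def2-TZVP//B3LYP-D3(BJ)/def2-SVP in the gas phase.

What do other levels give on the same geometries? Side by side, the barrier in electronic energy above the separated molecules in the gas phase, always with the saddle point and the minima on both sides as optimised at B3LYP-D3(BJ)/def2-SVP, comes to 15.4 kcal/mol at B3LYP-D3(BJ)/def2-SVP, 15.5 kcal/mol at PBE0-D3(BJ)/def2-SVP, 17.3 kcal/mol at PBE0-D3(BJ)/def2-TZVP and 20.0 kcal/mol at ωB97M-V/def2-TZVP. Against the geometry's own level, going from B3LYP-D3(BJ)/def2-SVP to PBE0-D3(BJ)/def2-SVP//B3LYP-D3(BJ)/def2-SVP, in electronic energy in the gas phase, moves the barrier, counted from the separated molecules, by 0.1 kcal/mol, which counts as about the same. With the other basis set, going from B3LYP-D3(BJ)/def2-SVP to PBE0-D3(BJ)/def2-TZVP//B3LYP-D3(BJ)/def2-SVP, in electronic energy in the gas phase, raises the barrier, counted from the separated molecules, by 1.9 kcal/mol.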